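The bonds that have to be made and changed carry the atom labels of the reaction `Cl[C:8](=[CH2:1])[CH:5]=[O:2].C1CO[CH:3]=[CH:4]C1>>Cl[C:8]1=[CH:5][O:2][C@@H:4]2CCCO[C@@H:3]2[CH2:1]1`. The step drawn here, read from left to right, is a hetero-Diels-Alder reaction of a heterodiene with an alkene. The heterodiene is `[CH2:1]=[C:8](Cl)[CH:5]=[O:2]`, a three-carbon aldehyde: C5 is the aldehyde carbon, with one hydrogen and a double bond to O2; C8 stands next to it and bears the chlorine atom; C1 is a terminal methylene carbon joined to C8 by a double bond. The four atoms O2, C5, C8 and C1 make up the heterodiene chain, with O2 and C1 at its two ends. The alkene is `[CH:4]1=[CH:3]OCCC1`, a ring of six atoms with one ring oxygen and three methylene groups. Its double bond joins C3 and C4, each with one hydrogen. C3 is bonded to the ring oxygen, and C4 to a methylene group of the ring. Two bonds form: C1-C3 joins the methylene end of the heterodiene to the ring carbon that bears the ring oxygen, and O2-C4 joins the carbonyl oxygen to the other alkene carbon. No bond breaks outright. C1-C8 drops to a single bond, C5-O2 drops to a single bond, and C3-C4 drops to a single bond. C8-C5 rises to a double bond. The product `Cl[C:8]1=[CH:5][O:2][C@@H:4]2CCCO[C@@H:3]2[CH2:1]1` holds a new ring of six atoms, closed by C1-C3 and O2-C4 and fused to the old ring along C3-C4. Its new double bond carries the chlorine atom on C8 and a hydrogen on C5. C3 and C4 each bear one hydrogen and are stereocentres as drawn. Geometries from B3LYP-D3(BJ)/def2-SVP; on them electronic energies in the gas phase, barriers from the separated molecules. The barrier of this step: 20.6 kcal/mol at B3LYP-D3(BJ)/def2-SVP; 28.4 kcal/mol at ωB97M-V/def2-TZVP; the move, +7.8 kcal/mol. Over 153 steps of the class, computed alike, that change has a median of +7.1 kcal/mol; its middle eight tenths run from +6.2 kcal/mol to +8.0 kcal/mol: this step lies inside that span. What to allow for on a next step of this class computed alike: 0.9 kcal/mol around the barrier at B3LYP-D3(BJ)/def2-SVP with the class's median added, as in eight of ten or more of these steps. This step's own sum, 27.7 kcal/mol, misses its barrier at ωB97M-V/def2-TZVP by 0.7 kcal/mol: within the allowance.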